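Problem. For the rearrangement `[H]/[N:8]=[C:6]1/[CH:4]=[C:7](O)O[C:2]1=C>>C=[C:2]1O[C:7]1(O)[CH:4]=[C:6]=[NH:8]`, how high is the barrier, and is the transition state early or late? The answer is wanted in one convention: unless something else is named, an energy here is an electronic energy at B3LYP-D3/TZVP in the gas phase, and a barrier is counted from the reactant as the data set optimised it on its own. The energies are the RGD1 data set's own, at B3LYP-D3/TZVP; the set assigned the saddle point to this reaction with a trained classifier and reports no path followed from it at a DFT level; bond orders and charges are ours, at B3LYP-D3(BJ)/def2-SVP on the data set's geometries.

Solution. Read the structures. The reactant `[H]/[N:8]=[C:6]1/[CH:4]=[C:7](O)O[C:2]1=C` is a five-membered ring made of C2, C6, C4, C7 and the ring oxygen. C2 bears a methylene group outside the ring, C6 bears the imine nitrogen N8, and C7 bears a hydroxyl group. The product `C=[C:2]1O[C:7]1(O)[CH:4]=[C:6]=[NH:8]` holds a three-membered ring of C2, the oxygen and C7, and C7 now carries an open chain of C4, C6 and N8 with two cumulated double bonds.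

Which bonds change? C7-C2 forms and C2-C6 breaks. In the drawn structures C6-C4 rises to a double bond and C7-C4 drops to a single bond. The oxygen stays bonded to C2 and C7 on both sides, so the five-membered ring contracts to a three-membered one.

What kind of transition state is this? The reacting atoms C2, C6, C4 and C7 form a ring of four atoms. How close is C2 to each of its two carbon partners there? The calculation gives lengths of 1.75 Å for C7-C2 and 2.13 Å for C2-C6 at the transition state.

How far has each bond changed at the saddle point? For this question, the bond orders are of Wiberg's kind, in the IAO basis and the charges are IAO charges, at B3LYP-D3(BJ)/def2-SVP on the data set's geometries. The calculation gives C7-C2 with a bond order of 0.50 at the transition state and C2-C6 with a bond order of 0.33. In shares of the whole change, C7-C2 has made 52% of its change in bond order, and C2-C6 has made 69% of its change in bond order. The chain that opens shows C6-C4 with a bond order of 1.48, C7-C4 with a bond order of 1.18 and C6-N8 with a bond order of 2.00.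

Where does the saddle point stand between the two sides? The calculation finds that on average the two forming and breaking bonds stand at 60% of their change in bond order, and the saddle point is late.

How do the two sides compare in energy? The calculation gives a reaction energy of 42.5 kcal/mol in electronic energy at B3LYP-D3/TZVP in the gas phase (between the molecules of the two sides, each as the data set optimised it on its own).

How high is the climb? The calculation gives a barrier of 84.6 kcal/mol in electronic energy at B3LYP-D3/TZVP in the gas phase (above the reactant as the data set optimised it on its own). For the back reaction it gives a reverse barrier of 42.2 kcal/mol in electronic energy at B3LYP-D3/TZVP in the gas phase (above the product as the data set optimised it on its own).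

Answer: a barrier of 84.6 kcal/mol in electronic energy at B3LYP-D3/TZVP in the gas phase (above the reactant as the data set optimised it on its own); a late transition state.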